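On the board we have an ammonium ylide: a carbanion carbon sits between a dimethylamide carbonyl and a quaternary nitrogen that carries two methyl groups and an allyl group. In the product the allyl group is attached to that carbon through its other end, and the nitrogen is a plain dimethylamino group.

`CN(C)[C:7](=O)[CH-:3][N+:6](C)(C)[CH2:1][CH:2]=[CH2:8]>>CN(C)[C:7](=O)[C@H:3]([CH2:8][CH:2]=[CH2:1])[N:6](C)C`

C8-C3 forms and C1-N6 breaks.

In the order reactant end of the path, transition state, product end, the bonds that change have these Wiberg orders (IAO basis, at B3LYP-D3(BJ)/def2-SVP): C8-C3 0.02, 0.14, 0.99; C1-N6 0.86, 0.47, 0.01; C2-C1 1.05, 1.26, 1.97; C8-C2 1.93, 1.72, 1.03; C3-C7 1.32, 1.19, 0.93.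

C1-N6 is the bond from the allyl methylene to the ammonium nitrogen, and C8-C3 joins the terminal alkene carbon to the ylide carbon; at the transition state C1-N6, which breaks, has gone through 45% of its change in bond order, the most among the bonds that form or break, and C8-C3, which forms, through 13%, the least.

A synchronicity of 1 would mean that the bonds that form or break (C8-C3 and C1-N6) have all gone through the same share of their change in bond order at the transition state; it is 0.44, and the bonds that only change their order are not counted in it.

The IAO charges on the labelled atoms, at B3LYP-D3(BJ)/def2-SVP, in e, again at the reactant end of the path, the transition state and the product end: C8 -0.25, -0.28, -0.24; C2 -0.15, -0.16, -0.14; C1 -0.17, -0.24, -0.29; N6 0.10, 0.03, -0.22; C3 -0.43, -0.29, -0.03; C7 0.35, 0.37, 0.40.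

C3 is the carbon drawn with the formal negative charge, flanked by the amide carbonyl carbon C7 and the nitrogen N6, and among the labelled atoms C3 has become more positive by 0.14 e on the way to the transition state, more than any other.

Most of the shift in charge on the labelled atoms comes after the transition state.

At C3 two of the changing bonds end, the one to the allyl terminus and the one to the carbonyl carbon.

Added up over the changing bonds that end at one atom, the Wiberg orders at the reactant end of the path, at the transition state and at the product end come to: C3 (C8-C3 and C3-C7): 1.34, 1.33, 1.92, at the transition state neither lowest nor highest by as much as 0.10.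

For the passage of the allyl group from nitrogen to carbon, we get from the calculation a barrier of 13.4 kcal/mol in electronic energy above the reactant at its lowest located minimum at ωB97M-V/def2-TZVP//B3LYP-D3(BJ)/def2-SVP in the gas phase.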